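`O=c1o[cH:4][cH:1][cH:9][c:5]1C(F)(F)F.[CH:7]#[CH:6]>>O=C1O[C@H:4]2[CH:1]=[CH:9][C@:5]1(C(F)(F)F)[CH:7]=[CH:6]2`

`O=c1o[cH:4][cH:1][cH:9][c:5]1C(F)(F)F.CO[C:7]#[CH:6]>>CO[C:7]1=[CH:6][C@H:4]2OC(=O)[C@:5]1(C(F)(F)F)[CH:9]=[CH:1]2`

One class holds both reactions shown: taken from left to right as drawn, either one is a Diels-Alder reaction of a 2-pyrone with an alkyne.

The two cases differ at a single position: C7 carries a hydrogen atom in the hydrogen member and a methoxy group in the methoxy member. On the left-hand side of each reaction stand two separate molecules. One is the pyrone, whose six-membered ring consists of the ring oxygen, the carbonyl carbon and the four carbons C4, C1, C9 and C5, with a trifluoromethyl group on C5. The other is the alkyne, in which C7 is triply bonded to C6. On the right-hand side stands one bicyclic molecule, in which C4 and C5 are the bridgeheads, linked by three bridges of two atoms each: C1 and C9, C6 and C7, and the ring oxygen with the carbonyl carbon.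

In both members, C5-C7 forms and C4-C6 forms, and no bond between two atoms is lost. C1-C4 drops to a single bond, C5-C9 drops to a single bond, and C9-C1 rises to a double bond. C7-C6 is a triple bond on the left-hand side and a double bond on the right-hand side.

The changed group stands directly on an atom whose bonds change, C7, on both sides of the reaction. On the right-hand side, that atom is joined to C5, the bridgehead bearing the trifluoromethyl group.

One definition serves both members: right-hand side less left-hand side, taken between the separate, relaxed molecules of the two sides; the structures of reactants and products were optimised once, at B3LYP-D3(BJ)/def2-SVP, and both levels use them; lower means further towards the negative; at 1.0 kcal/mol or less apart, two reaction energies are too close to call; gas phase and electronic energy are common to the four reaction energies.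

At B3LYP/def2-SVP the hydrogen member shows a reaction energy of -31.8 kcal/mol, the methoxy member one of -37.5 kcal/mol; the difference comes to 5.7 kcal/mol, and the lower value belongs to the methoxy member.

For the reaction energy at B3LYP-D3(BJ)/def2-SVP the calculation returns -38.8 kcal/mol for the hydrogen member and -46.2 kcal/mol for the methoxy member, so that the methoxy member lies 7.4 kcal/mol lower.

On paper, the methoxy member's reaction forwards and the hydrogen member's backwards add up to an exchange, whose energy is the methoxy member's reaction energy less the hydrogen member's.

Between B3LYP/def2-SVP and B3LYP-D3(BJ)/def2-SVP the shifts in reaction energy are -7.0 kcal/mol for the hydrogen member, -8.7 kcal/mol for the methoxy member; the difference reads -5.7 kcal/mol at B3LYP/def2-SVP and -7.4 kcal/mol at B3LYP-D3(BJ)/def2-SVP and so changes by 1.7 kcal/mol.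

The count for this class covers 550 pairs built from 320 reactions: a pair's difference changes by a median of 1.2 kcal/mol, against 8.9 kcal/mol for a reaction energy alone, both as sizes; in eight pairs out of ten the change is 2.3 kcal/mol or less; a lower member can be named at B3LYP/def2-SVP in 433 pairs: at B3LYP-D3(BJ)/def2-SVP the same member is lower in 377, the other in 4, and the call is too close in 52; this pair was itself counted for the class.

Given a further pair from this class, take the difference as it stands at B3LYP/def2-SVP and use that value at B3LYP-D3(BJ)/def2-SVP: eight pairs out of ten stay within 2.3 kcal/mol; the ranking is kept in 377 of 433 ranked pairs; single reaction energies are shifted at least twice as much, 8.9 kcal/mol against 1.2 kcal/mol in the median; the 2.3 kcal/mol reflects how the differences scatter, not how accurate either level is.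

For this pair the rule is off by 1.7 kcal/mol, a miss within the 2.3 kcal/mol that covers eight pairs in ten; at B3LYP/def2-SVP as at B3LYP-D3(BJ)/def2-SVP, the lower reaction energy belongs to the methoxy member.

How often such an estimate holds was counted on some computed cases of the class; for further cases it may hold less often.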